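`COc1ccc([N+:2]([BH3-:5])=[CH2:9])cc1>>COc1ccc([N:2]([BH2:5])[CH3:9])cc1`

`C1CC([N+:2]([BH3-:5])=[CH2:9])C1>>C1CC([N:2]([BH2:5])[CH3:9])C1`

As drawn, from left to right, either reaction is a hydride shift from boron to carbon in the Lewis adduct of a borane and an imine.

The single change between the two structures is the group on N2. The 4-methoxyphenyl member carries a benzene ring there, with a methoxy group at the ring position opposite N2, and the cyclobutyl member carries a four-membered carbon ring. In each member a ring carbon of that group is bonded directly to N2, and the rest of the two molecules is the same. Each reactant has N2 double-bonded to the methylene carbon C9 and single-bonded to B5, a boron bearing three hydrogens. As drawn, N2 has a formal positive charge and B5 a formal negative charge. The changed group therefore sits on N2, and the two atoms that exchange H5, B5 and C9, are its neighbours on that nitrogen. In both reactions the H5-C9 bond forms and the B5-H5 bond breaks. The C9-N2 bond drops to a single bond. C9 ends as a methyl group on N2, and B5 ends with two hydrogens. Each product is a neutral molecule in which N2 bears that methyl group, that boron and the group of its member.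

For either member a barrier is the height above the reactant at its lowest located minimum; the kind of energy and the medium stay the same throughout: electronic energy, in the gas phase; at 1.0 kcal/mol or less a gap counts as too close to call; each structure is the one optimised at B3LYP-D3(BJ)/def2-SVP, whatever the level of its energy.

At B3LYP-D3(BJ)/def2-SVP the calculation gives 28.0 kcal/mol for the 4-methoxyphenyl member and 30.2 kcal/mol for the cyclobutyl member, a gap of 2.2 kcal/mol with the 4-methoxyphenyl member as the lower.

At ωB97M-V/def2-TZVP one finds a barrier of 27.5 kcal/mol for the 4-methoxyphenyl member and of 29.0 kcal/mol for the cyclobutyl member; the gap is 1.5 kcal/mol, and the lower barrier is the 4-methoxyphenyl member's.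

Set against B3LYP-D3(BJ)/def2-SVP, ωB97M-V/def2-TZVP moves the 4-methoxyphenyl member's barrier by -0.5 kcal/mol and the cyclobutyl member's by -1.2 kcal/mol: the gap (the cyclobutyl member's barrier less the 4-methoxyphenyl member's) goes from +2.2 kcal/mol to +1.5 kcal/mol and so moves by 0.7 kcal/mol.

Over 115 counted pairs, made of 80 reactions of this class, a single barrier moves by a median of 0.7 kcal/mol, the gap of a pair by a median of 0.8 kcal/mol, signs left aside; eight of ten gaps keep within 1.5 kcal/mol; 75 of the pairs have a gap that is called at B3LYP-D3(BJ)/def2-SVP: at ωB97M-V/def2-TZVP the order is kept in 65 of these, turned round in none and too close to call in 10; the count holds this pair too.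

Turning to a further pair of the class, what the gap is at B3LYP-D3(BJ)/def2-SVP serves as the estimate at ωB97M-V/def2-TZVP, and 1.5 kcal/mol is what eight of ten keep within; against a gap's 0.8 kcal/mol, a barrier's own median move is 0.7 kcal/mol: no more; these numbers are on the change of level alone, not on how true either level is.

Worked on this pair: a move of 0.7 kcal/mol, within the 1.5 kcal/mol that eight of ten keep; and the order stands: the lower barrier is the 4-methoxyphenyl member's at B3LYP-D3(BJ)/def2-SVP and at ωB97M-V/def2-TZVP.

How often such an estimate holds was counted on some computed cases of the class; for further cases it may hold less often.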